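Question: how high is the barrier of the step `C/[CH:5]=[CH:2]/[CH-:1][N+:9]#[C:8]c1ccncc1>>C[C@H:5]1[CH:2]=[CH:1][N:9]=[C:8]1c1ccncc1` at each level of theory applied to its saddle point?

The bond to be made is C8-C5, between C8, which carries the pyridine ring, and C5, which carries the methyl group. No bond is drawn as breaking outright; the drawn bonds change their order instead. C8-N9 goes from triple in the reactant to double in the product. C2-C5 drops to a single bond, and C1-C2 rises to a double bond. The reactant carries a formal minus charge on C1 and a formal plus charge on N9, and the product carries no formal charge. C5, C2, C1, N9 and C8 make up a five-membered ring in the product. As drawn, from left to right, this step is a 1,5-electrocyclisation of a C-vinyl nitrile ylide.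

The saddle point and the minima on both sides were optimised at B3LYP-D3(BJ)/def2-SVP, and every other level is a single point on those geometries. Three questions stand open. What does each of the other levels do to the barrier? How high is the barrier at each of them? And what reaction energy does each level give?

What follows is electronic energy at B3LYP-D3(BJ)/def2-SVP in the gas phase, with each barrier counted from the reactant at its lowest located minimum, wherever nothing else is named. Take the shifts in turn, beginning with the first of the other levels: with B3LYP-D3(BJ)/def2-SVP as the reference, M06-2X/def2-TZVP//B3LYP-D3(BJ)/def2-SVP moves the barrier, counted from the reactant at its lowest located minimum, by no more than 0.5 kcal/mol, in electronic energy in the gas phase: the two values count as about the same. The next level has a different functional on the same basis set, and here with B3LYP-D3(BJ)/def2-SVP as the reference, PBE0-D3(BJ)/def2-TZVP//B3LYP-D3(BJ)/def2-SVP gives a barrier, counted from the reactant at its lowest located minimum, that is 1.2 kcal/mol lower, in electronic energy in the gas phase. The last level has another functional and another basis set: with B3LYP-D3(BJ)/def2-SVP as the reference, ωB97X-D/6-311+G(d,p)//B3LYP-D3(BJ)/def2-SVP gives a barrier, counted from the reactant at its lowest located minimum, that is 2.1 kcal/mol lower, in electronic energy in the gas phase. Now the barriers themselves: level after level on the same structures (the saddle point and the minima on both sides, from B3LYP-D3(BJ)/def2-SVP), the barrier in electronic energy above the reactant at its lowest located minimum in the gas phase reads 12.4 kcal/mol at B3LYP-D3(BJ)/def2-SVP, 12.9 kcal/mol at M06-2X/def2-TZVP, 11.2 kcal/mol at PBE0-D3(BJ)/def2-TZVP and 10.3 kcal/mol at ωB97X-D/6-311+G(d,p).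

The reaction energies remain, for the same pair of minima. The geometry's own level opens the series, where the calculation gives a -39.7 kcal/mol reaction energy between the reactant and the product, each at its lowest located minimum, in electronic energy at B3LYP-D3(BJ)/def2-SVP in the gas phase. Next comes a -45.1 kcal/mol reaction energy between the reactant and the product, each at its lowest located minimum, in electronic energy at M06-2X/def2-TZVP//B3LYP-D3(BJ)/def2-SVP in the gas phase. The series continues with a -45.0 kcal/mol reaction energy between the reactant and the product, each at its lowest located minimum, in electronic energy at PBE0-D3(BJ)/def2-TZVP//B3LYP-D3(BJ)/def2-SVP in the gas phase. It closes with a -48.5 kcal/mol reaction energy between the reactant and the product, each at its lowest located minimum, in electronic energy at ωB97X-D/6-311+G(d,p)//B3LYP-D3(BJ)/def2-SVP in the gas phase.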